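Start with what sits on the reacting atoms. The azide `C[N:2]=[N+:9]=[N-:3]` carries a methyl group on N2, N9 stands in the middle with the positive formal charge, and the terminal N3 holds the negative one. The alkene `[CH2:5]=[C:1](CC)C(=O)OC` has a bare methylene end, C5, and a carbon C1 that bears both an ethyl group and a methyl ester group. With labels the step is `C[N:2]=[N+:9]=[N-:3].CC[C:1](C(=O)OC)=[CH2:5]>>CC[C@:1]1(C(=O)OC)[N:2](C)[N:9]=[N:3][CH2:5]1`.

Two new bonds are drawn in the product. N2-C1 forms, joining the methyl-bearing nitrogen to the carbon with the ethyl and ester groups. N3-C5 forms, joining the terminal nitrogen to the methylene end. C1-C5 drops to a single bond, and so does N2-N9. The product `CC[C@@:1]1(C(=O)OC)[CH2:5][N:3]=[N:9][N:2]1C` is a five-membered ring with three nitrogens in a row, and C1 in it carries four different groups. At the saddle point the reacting atoms form a ring of five atoms, with the ester carbonyl group turned s-trans to the reacting C1-C5 double bond.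

A chemist who finds a barrier for this step in a paper finds it at some named level. How high is the climb from the two separate molecules to this saddle point? How far does the number differ when other levels are applied to the same optimised structures? And what does each level say for the energy released on ring closure?

One convention is needed for the energies: barriers are counted from the separated molecules; unless something else is named they are given in electronic energy, in the gas phase, at B3LYP-D3(BJ)/def2-SVP. The structures of the saddle point and of the minima on both sides were optimised there, and every other level is a single point on those structures. For the geometry's own level the result is a barrier in electronic energy above the separated molecules at B3LYP-D3(BJ)/def2-SVP in the gas phase that comes to 10.5 kcal/mol. The ring closure comes with a -26.0 kcal/mol reaction energy in electronic energy between the separate, relaxed molecules of the two sides at B3LYP-D3(BJ)/def2-SVP in the gas phase.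

The nearest name in the set comes next. The calculation then finds a barrier in electronic energy above the separated molecules at B3LYP/def2-SVP//B3LYP-D3(BJ)/def2-SVP in the gas phase that comes to 18.8 kcal/mol, and going from B3LYP-D3(BJ)/def2-SVP to B3LYP/def2-SVP//B3LYP-D3(BJ)/def2-SVP, in electronic energy in the gas phase, raises the barrier, counted from the separated molecules, by 8.3 kcal/mol. For the whole step this level has a -17.8 kcal/mol reaction energy in electronic energy between the separate, relaxed molecules of the two sides at B3LYP/def2-SVP//B3LYP-D3(BJ)/def2-SVP in the gas phase.

Now the other basis sets under the original functional name. One of them yields a barrier in electronic energy above the separated molecules at B3LYP-D3(BJ)/6-31G(d)//B3LYP-D3(BJ)/def2-SVP in the gas phase that comes to 9.7 kcal/mol. Against the starting value, going from B3LYP-D3(BJ)/def2-SVP to B3LYP-D3(BJ)/6-31G(d)//B3LYP-D3(BJ)/def2-SVP, in electronic energy in the gas phase, moves the barrier, counted from the separated molecules, by 0.8 kcal/mol, which counts as about the same. The next delivers a barrier in electronic energy above the separated molecules at B3LYP-D3(BJ)/def2-TZVP//B3LYP-D3(BJ)/def2-SVP in the gas phase that comes to 15.1 kcal/mol, and going from B3LYP-D3(BJ)/def2-SVP to B3LYP-D3(BJ)/def2-TZVP//B3LYP-D3(BJ)/def2-SVP, in electronic energy in the gas phase, raises the barrier, counted from the separated molecules, by 4.6 kcal/mol. Its figure for the step as a whole is a -18.7 kcal/mol reaction energy in electronic energy between the separate, relaxed molecules of the two sides at B3LYP-D3(BJ)/def2-TZVP//B3LYP-D3(BJ)/def2-SVP in the gas phase.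

Two levels with other names remain. For one of them, going from B3LYP-D3(BJ)/def2-SVP to PBE0-D3(BJ)/def2-TZVP//B3LYP-D3(BJ)/def2-SVP, in electronic energy in the gas phase, raises the barrier, counted from the separated molecules, by 3.4 kcal/mol. For the other, going from B3LYP-D3(BJ)/def2-SVP to M06-2X/6-311+G(d,p)//B3LYP-D3(BJ)/def2-SVP, in electronic energy in the gas phase, raises the barrier, counted from the separated molecules, by 4.7 kcal/mol. Outside that comparison, ωB97M-V/def2-TZVP, which benchmarks usually find more accurate, gives this step a barrier of 16.6 kcal/mol and a reaction energy of -28.8 kcal/mol on the same geometries.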